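What would a forecaster think first on seeing `C=[C:6]=[C:8](N)[O:5][CH:3](C)C` beside `C=[C:6]([C:8](N)=[O:5])[CH:3](C)C`? The forecaster pictured an isopropyl carbon handed from oxygen to carbon across the atom between them.

What do the drawn structures say by themselves? In the reactant C3 is bonded to O5, and O5 is bonded to C8, which also carries the amino group. In the product C3 is bonded to C6. So C3-O5 breaks and C3-C6 forms. C8-C6 drops to a single bond, and C8-O5 rises to a double bond. The reacting atoms C3, O5, C8 and C6 form a ring of four atoms at the transition state.

How high did the barrier look from the structures alone? The forecaster reasoned that a thermal alkyl shift in a four-membered arrangement should be orbitally disfavoured. It reasoned that the migrating carbon would have to take on some positive character while the oxygen would take on negative character. The forecaster thought that the amino group should ease the loosening of the carbon-oxygen bond, and that a secondary carbon should carry positive charge better than a primary one. Even with these helps, the forecaster expected the cyclic arrangement to cost a great deal.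

What lengths did it foresee? The breaking carbon-oxygen bond was expected to be clearly stretched beyond its length in the reactant. The forming carbon-carbon bond should be the longer of the two, the forecaster argued, because bonding to a migrating alkyl carbon would develop late.

Where did it put the transition state? The forecaster judged that both bonds would be about equally made and broken, so it guessed a central transition state.

What does the saddle point look like in the calculation? The geometry has 2.14 Å for C3-O5 and 2.56 Å for C3-C6 at the transition state.

How are bond orders and charges meant? For what comes next, the charges are IAO charges and the bond orders are of Wiberg's kind, in the IAO basis, at B3LYP-D3(BJ)/def2-SVP on the data set's geometries. The calculation gives a bond order of 0.33 for C3-O5 at the transition state and a bond order of 0.32 for C3-C6. The two bonds that stay bonded in both drawings show a bond order of 1.16 for C8-C6 and a bond order of 1.44 for C8-O5.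

How far has each changing bond come? On the breaking bond, C3-O5 has made 64% of its change in bond order; on the forming bond, C3-C6 has made 32% of its change in bond order. At the transition state, C3-O5 is further along than C3-C6. By this measure the bonds are less evenly advanced than in the forecaster's guess that they would be about equally made and broken. On average the two forming and breaking bonds stand at 48% of their change in bond order at the transition state.

Where does the charge sit? The calculation gives a charge of 0.09 e on C3, a charge of -0.30 e on C6 and a charge of -0.47 e on O5.

How are the energies counted? In this text energies are given in electronic energy at B3LYP-D3/TZVP in the gas phase, unless something else is named, and a barrier is counted from the reactant as the data set optimised it on its own. The energies are the RGD1 data set's own, at B3LYP-D3/TZVP; the set assigned the saddle point to this reaction with a trained classifier and reports no path followed from it at a DFT level; bond orders and charges are ours, at B3LYP-D3(BJ)/def2-SVP on the data set's geometries. The data set lists this step in the opposite direction: the side told here as the reactant is the one that it lists as the product, and the barrier told here is counted from the data set's own energies of the saddle point and of that side.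

How high is the saddle point? The calculation gives a 48.6 kcal/mol barrier in electronic energy at B3LYP-D3/TZVP in the gas phase (above the reactant as the data set optimised it on its own).

What separates the two sides? The calculation gives a -46.6 kcal/mol reaction energy in electronic energy at B3LYP-D3/TZVP in the gas phase (between the molecules of the two sides, each as the data set optimised it on its own).

And the way back? The calculation gives a 95.2 kcal/mol reverse barrier in electronic energy at B3LYP-D3/TZVP in the gas phase (above the product as the data set optimised it on its own).

What became of the forecast, item by item? On the barrier: the blind forecast of 43.0 kcal/mol for the barrier in electronic energy at B3LYP-D3/TZVP in the gas phase (above the reactant as the data set optimised it on its own) came out 5.6 kcal/mol too low.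

On the breaking bond: the blind forecast of 2.00 Å for C3-O5 at the transition state came out 0.14 Å too short, which counts as a hit.

On the forming bond: the forecast of 2.25 Å for C3-C6 came out 0.31 Å too short.

On the position of the transition state: the blind forecast that the transition state would be central holds: the transition state is central.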